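Two new bonds have to be made, and the labels on the drawing name them: `O=[C:4]=[CH:2]Cl.CC(C)=[C:6]=[O:5]>>CC(C)=[C:6]1[C@@H:2](Cl)[C:4](=O)[O:5]1`. The step drawn here, read from left to right, is a [2+2] cycloaddition of two ketenes to a 4-alkylidene beta-lactone (the diketene type).

What do you have on the left? Two separate ketenes: `O=[C:4]=[CH:2]Cl` carries chlorine, and `CC(C)=[C:6]=[O:5]` carries two methyl groups. Which bonds are new on the right? C2-C6 forms between the chlorine-bearing carbon of one ketene and the central carbon of the other. C4-O5 forms between the central carbon of the chlorine ketene and the oxygen of the dimethyl ketene. And what is gone? C2-C4 drops to a single bond, and C6-O5 drops to a single bond. What stands on the right, then? One molecule, `CC(C)=[C:6]1[O:5][C:4](=O)[C@@H:2]1Cl`, with a four-membered ring that holds one oxygen. Look at what sits on the reacting atoms there: the chlorine stands on C2, and the drawing gives that carbon a defined configuration. The carbon with the two methyl groups lies outside the ring, double-bonded to C6.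

Everything here is at B3LYP-D3(BJ)/def2-SVP in the gas phase, the geometries and harmonic frequencies too; the class is one in which two molecules become one; a reaction energy here is the product side's energy less the reactant side's, taken between the separate, relaxed molecules of the two sides. For this step the calculation gives a reaction energy of -37.6 kcal/mol in electronic energy and of -33.7 kcal/mol with zero-point energy: its correction is +3.9 kcal/mol. Joining two molecules into one turns part of their free motion into vibrations; each vibration holds zero-point energy even at absolute zero, and the product side carries more of that energy. Over 22,029 computed steps of every class in which two molecules become one (up to 28 non-hydrogen atoms), the corrections have their median at +4.5 kcal/mol; +3.4 kcal/mol to +5.6 kcal/mol holds four in five; so a step of no known class is estimated by its electronic reaction energy plus 4.5 kcal/mol, with 1.1 kcal/mol as the margin. That margin comes from the classes counted, most of them cycloadditions, and holds less often outside them. Counting this class alone, 134 steps give a median correction of +4.1 kcal/mol, four in five between +3.8 kcal/mol and +4.7 kcal/mol; this step lies inside that range. For a further step of the class: add 4.1 kcal/mol to its electronic reaction energy to obtain the one with zero-point energy; margin 0.6 kcal/mol (how far that range reaches from its median); neither margin says how accurate a reaction energy is at this level: each measures the spread of the correction. On this step, by the count of molecules alone, -37.6 kcal/mol plus 4.5 kcal/mol gives -33.1 kcal/mol, 0.6 kcal/mol from the computed -33.7 kcal/mol: inside the count's margin of 1.1 kcal/mol. The class's rule yields -37.6 kcal/mol plus 4.1 kcal/mol, that is -33.5 kcal/mol, and leaves 0.2 kcal/mol to the computed -33.7 kcal/mol: inside the class's margin of 0.6 kcal/mol; on this step the class's rule is the closer of the two.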